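The bonds to be made and broken are named by the labels of this reaction: `C[CH:4](O[C:7](O)=[O:8])[C:9](=O)[OH:1]>>C[CH:4]1O[C:7]1(O)[OH:8].O=[C:9]=[O:1]`. The bonds that change in this step: a carbon-carbon bond forms, a hydrogen-oxygen bond forms, a carbon-carbon bond breaks, a hydrogen-oxygen bond breaks, a carbon-oxygen single bond becomes a double bond and a carbon-oxygen double bond becomes a single bond; the members of its class, steps that start from one molecule, drawn from two public data sets and recomputed here, share this pattern. The sorting looks at the changing bonds and at which of them share an atom, at nothing beyond in the molecule; the members hold up to 10 non-hydrogen atoms.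

The reactant is a single molecule with two acid ends. C4 carries a methyl group, a hydrogen, the carboxylic acid carbon C9 and an oxygen that links it to C7. C7 is the central carbon of a carbonic acid half ester: it bears that linking oxygen, a hydroxyl group and the carbonyl oxygen O8. H1 stands on O1, the hydroxyl oxygen of the acid group on C9.

C4-C9 breaks and C4-C7 forms, joining two carbons that the linking oxygen already bridges. The O1-H1 bond is lost, and O8-H1 forms at the carbonyl oxygen of the other acid end. C9-O1 rises to a double bond and C7-O8 drops to a single bond. At the saddle point the reacting atoms form a ring of six atoms: C4, C7, O8, H1, O1 and C9.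

New in the ring product is a three-membered ring of C4, C7 and the linking oxygen, with C7 now bearing two hydroxyl groups. C9 leaves with its two oxygens as carbon dioxide.

The geometries come from B3LYP-D3(BJ)/def2-SVP; the barriers, electronic energies in the gas phase, count from the minimum at the reactant end of the path. Between M06-2X/def2-TZVP and ωB97M-V/def2-TZVP this step's barrier moves by +0.7 kcal/mol: from 63.4 kcal/mol to 64.1 kcal/mol. Among the 178 steps of its class computed alike the median move is +0.4 kcal/mol; between -0.5 kcal/mol and +2.2 kcal/mol lie eight of ten: this step lies inside that span. The class's median move is small, +0.4 kcal/mol, so it is the allowance that counts; for a next step computed alike expect the barrier at ωB97M-V/def2-TZVP within 1.8 kcal/mol of its barrier at M06-2X/def2-TZVP plus the class's median: it held in eight of ten or more of these steps. This step's own barriers, 63.4 kcal/mol at M06-2X/def2-TZVP and 64.1 kcal/mol at ωB97M-V/def2-TZVP, differ by 0.7 kcal/mol; the class's median added gives a sum of 63.8 kcal/mol, 0.3 kcal/mol away: within the allowance. This step belongs to the 178 steps counted.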